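Groups on and next to the reacting atoms, read off the drawing: `C=[CH:1][N:9]=[C:5]=N>>[H]/N=[CH:5]\[N:9]=[C:1]=C`. A class means here the same pattern of bonds that form, break or change their order, between the same elements; its members are steps of two public data sets, computed anew. C1 is the inner carbon of a vinyl group: it bears H1, has a double bond to a methylene end, and has a single bond to N9. N9 belongs to a carbodiimide unit and has a double bond to C5. C5 is the central carbon of that unit and bears no hydrogen; its other double bond runs to a terminal nitrogen carrying one hydrogen. So the reactant is a vinyl carbodiimide, an open chain of five heavy atoms with no formal charge anywhere. Note to self: the hydrogen on the terminal nitrogen is a bystander, and H1 is the atom to watch. The reacting atoms are C1, N9, C5 and H1. This is a hydrogen shift between two carbons that are both bonded to N9. The C1-H1 bond breaks and the C5-H1 bond forms. C1-N9 rises to a double bond, and N9-C5 drops to a single bond. The double bond from C1 to the methylene end stays as drawn, and so does the double bond from C5 to the terminal nitrogen. At the saddle point the reacting atoms form a ring of four atoms: C1, H1, C5 and N9. The product is a ketenimine: C1 now bears no hydrogen and carries two double bonds, one to N9 and one to the methylene end, while C5 now bears the former H1 as an imine carbon. Geometries from B3LYP-D3(BJ)/def2-SVP; on them electronic energies in the gas phase, barriers from the minimum at the reactant end of the path. The barrier of this step: 84.5 kcal/mol at B3LYP/def2-SVP; 84.3 kcal/mol at B3LYP-D3(BJ)/def2-SVP; the move, -0.2 kcal/mol. Among the 44 steps of its class computed alike the median move is -0.2 kcal/mol; between -0.9 kcal/mol and 0.0 kcal/mol lie eight of ten: this step lies inside that span. Between B3LYP/def2-SVP and B3LYP-D3(BJ)/def2-SVP the class's median move is small, -0.2 kcal/mol: on a next step of this class computed alike it is the allowance that counts: 0.7 kcal/mol around the barrier at B3LYP/def2-SVP with the median added, as in eight of ten or more of these steps. On this step itself 84.5 kcal/mol with the median added gives 84.3 kcal/mol, 0.0 kcal/mol from the 84.3 kcal/mol at B3LYP-D3(BJ)/def2-SVP: within that allowance; without the median added the miss is 0.2 kcal/mol; this step is one of the 44 steps counted.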